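`C=C1[CH-:9][C@@H:8](O)[N@@+:11]1(C)O>>C=C(/[CH:9]=[CH:8]\O)[N:11](C)O` and `C[CH2:6]/[C:4](O)=[NH+:3]\[CH2-:5]>>C/[CH:6]=[C:4](/O)[NH:3][CH3:5]` each lead from one molecule to one molecule; taken as the drawings stand, they are called the first reaction and the second reaction. Both reactants are drawn with a positive nitrogen and a negative carbon, and both products are drawn free of formal charges.

The first reaction starts from `C=C1[CH-:9][C@@H:8](O)[N@@+:11]1(C)O`. The molecule is a four-membered ring of three carbon atoms and one nitrogen atom. One ring carbon carries an exocyclic methylene group through a double bond. Its ring neighbour on one side is C9, a carbon with one hydrogen and a negative formal charge. C9 is joined to C8, a stereocentre that bears a hydrogen and a hydroxyl group. C8 is joined to N11, the ring atom that is also bonded to the methylene-bearing carbon. N11 carries a methyl group and a hydroxyl group besides; with four single bonds it has a positive formal charge. One bond breaks in the drawing. N11-C8 breaks, and the ring is gone with it. C8-C9 rises to a double bond. The negative charge on C9 and the positive charge on N11 are both absent in the product `C=C(/[CH:9]=[CH:8]\O)[N:11](C)O`. The product is an open chain in which the methylene-bearing carbon keeps its double bond and its bond to N11, now a neutral nitrogen with its methyl and hydroxyl groups. The hydroxyl group on C8 stands on a double-bonded carbon, an enol end, and the two carbon-carbon double bonds of the chain are separated by one single bond. The nine bonds to hydrogen of the reactant, seven on carbon and two on oxygen, are found again in the product on the same atoms. All barriers here stand at ωB97M-V/def2-TZVP on geometries from B3LYP-D3(BJ)/def2-SVP in the gas phase; each barrier is counted from the minimum at the reactant end of the path. A frequency calculation at B3LYP-D3(BJ)/def2-SVP gives the zero-point and thermal terms; the temperature is 298.15 K. For the first reaction, in kcal/mol: 10.8 in electronic energy, 9.6 with zero-point energy, 9.7 as an enthalpy, 9.6 as a free energy (harmonic, 1 atm), 9.5 as a free energy (low modes after Grimme, 1 M).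

The second reaction starts from `C[CH2:6]/[C:4](O)=[NH+:3]\[CH2-:5]`. It is an open chain built around C4, which bears a hydroxyl group, an ethyl group and a double bond to N3. The ethyl group consists of the methylene carbon C6, bonded to C4, and a terminal methyl group; H6 is one of the two hydrogens on C6. N3 carries one hydrogen, a positive formal charge and the methylene carbon C5, which has two hydrogens and a negative formal charge. C6 and C5 are the two ends of a chain of four atoms that runs through C4 and N3. H6 moves from one end of the chain to the other: C6-H6 breaks and C5-H6 forms. C4-C6 rises to a double bond. The carbon-nitrogen double bond of the reactant is drawn single in the product `C/[CH:6]=[C:4](/O)[NH:3][CH3:5]`. C5 has become a methyl group on a neutral N3, which keeps its hydrogen. C6 has one hydrogen left and is one end of a carbon-carbon double bond whose other end, C4, bears the hydroxyl group and the amino nitrogen. The count of bonds to hydrogen is nine on both sides of the arrow: seven on carbon, one on nitrogen and one on oxygen. The second reaction's barrier in kcal/mol: electronic energy 14.1; with zero-point energy 12.1; enthalpy 11.3; free energy (harmonic, 1 atm) 13.2; free energy (low modes after Grimme, 1 M) 12.9. A move of the standard state from 1 atm to 1 M changes neither free-energy barrier: one species goes in and one saddle point comes out in each reaction. Apart from the standard state, the last step moves the first reaction's barrier by about -0.1 and the second's by about -0.2 kcal/mol: the low modes' treatment after Grimme.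

Read off the drawings, the two reactions have several things in common. Each reactant holds a positive nitrogen and a negative carbon, each product is neutral at every atom, and each product holds a hydroxyl group on a carbon-carbon double bond that was a single bond at the start. The differences are many too. The first reaction opens a ring, and the second reaction has none at either end. In the first reaction the charged atoms are separated by one ring carbon along either way round the ring, whereas in the second reaction they are bonded directly. The first reaction's nitrogen carries a hydroxyl group and no hydrogen; the second reaction's carries a hydrogen. The first reaction breaks one bond between carbon and nitrogen and forms nothing; the second reaction breaks one bond and forms one, both to the same hydrogen. On the atoms involved, in the second reaction a hydrogen is among the atoms whose bonds form or break, in the first reaction none is; both start from one molecule and end as one. With the ring opening set beside the hydrogen transfer in the calculation, the first reaction's barrier less the second's is -3.3 kcal/mol in electronic energy and -3.4 kcal/mol in free energy (low modes after Grimme, 1 M): the gap moves by no more than 1.0 kcal/mol. Hydrogen stays where it is in the ring opening, and -1.2 kcal/mol is the first reaction's zero-point step; the 5,257 reactions from one molecule with no hydrogen among the atoms whose bonds form or break have a median of -1.9, with the first tenth at -3.3 and the last at -0.8 kcal/mol: it lies between the two tenths. From C6 to C5 is a path from carbon to carbon, and among the 830 reactions from one molecule, where a hydrogen goes from carbon to carbon, the zero-point step has a median of -3.7 and its first and last tenth at -5.2 and -2.7 kcal/mol: the second reaction's, -2.0 kcal/mol, lies above the last. For the shifted hydrogen and the opened ring in turn, zero-point energy shifts the second reaction's barrier by -2.0 and the first reaction's by -1.2 kcal/mol; 0.8 kcal/mol lies between the two steps, and the lower one is the second reaction's. Nine bonds to hydrogen were counted off each reactant's drawing, and the first reaction has nine modes above 2,500 cm-1 in the reactant and nine at the saddle point; the second has nine and eight; in both the first count equals the number of bonds to hydrogen atoms. C6-H6 is the bond to hydrogen that breaks, and the modes above 2,500 cm-1 move the first reaction's barrier by +0.2 and the second's by -4.7 kcal/mol: the second reaction's part is the lower by 4.9 kcal/mol; all other modes together move the first's by -1.4 and the second's by +2.7 kcal/mol. In the pairing of a ring opening with a hydrogen transfer, the zero-point step is the lower where a hydrogen is among the atoms whose bonds form or break, as in 79 of 100 pairs of this kind. The modes above 2,500 cm-1 are the stretches of the bonds to hydrogen; in the second reaction the one such bond that breaks has no stretch of that kind at the saddle point: it has become the motion over the barrier, which carries no zero-point energy: so the second reaction's barrier with zero-point energy falls.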